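Question: for the ring closure `CO[C:9]([C:7](C)=[CH2:1])=[CH2:5].[CH2:6]=[O:3]>>CO[C:9]1=[C:7](C)[CH2:1][O:3][CH2:6][CH2:5]1`, what did a forecast made from the structures alone say about the barrier, the two new bonds and the position of the transition state, and what does the calculation give for each item?

The forecaster could see the two drawn reactants, the drawn product, the list of bonds that change, and the method and medium asked for. It could see no energy, no optimised geometry, no bond order and no charge. To name the molecules: partner A is `[CH2:1]=[C:7](C)[C:9](=[CH2:5])OC`, which bears C1, C5, C7 and C9, and partner B is `[CH2:6]=[O:3]`, which bears O3 and C6. In the drawn structures C9 carries the methoxy group and C7 the methyl group. C5-C6 forms and C1-O3 forms, so a six-membered ring with one oxygen atom closes. In the product drawing C9-C7 rises to a double bond, while C5-C9, C7-C1 and C6-O3 each drop to a single bond.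

The forecaster reasoned that the methoxy group on C9 would act as a donor and make the neighbouring end C5 the nucleophilic end of the four-carbon chain. It thought that the carbonyl carbon C6 would be the electrophilic site of the other molecule. The forecaster concluded that the carbon-carbon bond should be the more developed of the two new bonds at the transition state, and that the carbon-oxygen contact should still be the longer one. The forecaster judged that bond formation overall would have gone only a short way, so the transition state was expected to be early. The forecaster argued that the donor group should bring the barrier down, and that the release of energy on ring closure should do the same.

Now the geometry of the saddle point, beginning with the carbon-carbon contact. The optimised structure has a C5-C6 distance of 1.90 Å at the transition state, against a C5-C6 distance of 1.53 Å at the product end of the path. The blind forecast of 2.05 Å for C5-C6 at the transition state was 0.15 Å too long, which counts as a hit. At the other end of the chain, the same structure shows a C1-O3 distance of 2.21 Å, and the path ends with a C1-O3 distance of 1.41 Å at the product end of the path. For this carbon-oxygen contact, the blind forecast of 2.55 Å for C1-O3 at the transition state was 0.34 Å too long.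

The next question is how far the electrons have moved at that geometry. A word on definitions comes in here: the charges are IAO charges and the bond orders are of Wiberg's kind, in the IAO basis, at B3LYP-D3(BJ)/def2-SVP. The analysis finds C5-C6 with a bond order of 0.56 at the transition state and C1-O3 with a bond order of 0.26. Among the bonds that were already there, it finds C9-C7 with a bond order of 1.26, C5-C9 with a bond order of 1.30 and C7-C1 with a bond order of 1.57. The carbonyl bond appears as C6-O3 with a bond order of 1.44. Set against the product values, C5-C6 has covered 55% of the way to its product bond order, and C1-O3 has covered 26% of the way to its product bond order. For the pair, the two forming bonds have made 41% of their change in bond order on average. On where the saddle point lies along the path: the blind forecast that the transition state would be early does not hold: the transition state is central.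

Charge also passes between the two molecules: partner A has given up 0.28 e of charge at the transition state. The frontier orbitals belong beside this flow, since the gap from the HOMO of partner A to the LUMO of partner B at B3LYP-D3(BJ)/def2-SVP, 4.8 eV, is smaller than the gap from the HOMO of partner B to the LUMO of partner A at B3LYP-D3(BJ)/def2-SVP, 7.0 eV.

What remains is the height of the barrier, and a convention is needed for it: barriers are counted from the separated molecules; unless something else is named they are given in electronic energy, in the gas phase, at M06-2X/def2-TZVP//B3LYP-D3(BJ)/def2-SVP. Splitting the climb into parts, the calculation assigns 22.4 kcal/mol of electronic energy to distort partner A into its transition-state shape at B3LYP-D3(BJ)/def2-SVP in the gas phase. The other molecule needs 14.5 kcal/mol of electronic energy to distort partner B into its transition-state shape at B3LYP-D3(BJ)/def2-SVP in the gas phase. Set against these two costs is an electronic interaction energy of -21.7 kcal/mol between the two distorted partners at the transition state at B3LYP-D3(BJ)/def2-SVP in the gas phase. For the whole step the ring closure comes with a reaction energy of -29.6 kcal/mol in electronic energy between the separate, relaxed molecules of the two sides at M06-2X/def2-TZVP//B3LYP-D3(BJ)/def2-SVP in the gas phase. The climb itself depends on the functional chosen: the barrier in electronic energy above the separated molecules in the gas phase, always with the saddle point and the minima on both sides as optimised at B3LYP-D3(BJ)/def2-SVP, comes to 15.3 kcal/mol at B3LYP-D3(BJ)/def2-SVP, 19.1 kcal/mol at B3LYP/6-31G(d), 12.8 kcal/mol at PBE0-D3(BJ)/def2-SVP, 21.1 kcal/mol at ωB97M-V/def2-TZVP and 21.6 kcal/mol at M06-2X/def2-TZVP. As to that last value, the blind forecast of 17.0 kcal/mol for the barrier in electronic energy above the separated molecules at M06-2X/def2-TZVP//B3LYP-D3(BJ)/def2-SVP in the gas phase was 4.6 kcal/mol too low.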